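Two bonds have to be made and one broken in `C[C:4]#[C:6]C.FC(F)[S:8][OH:2]>>C/[CH:4]=[C:6](\C)[S@:8](C(F)F)=[O:2]`: C4-H2 and C6-S8 form, and O2-H2 breaks. As drawn, from left to right, this step is a syn addition of a sulfenic acid to an alkyne over five centres, giving the vinyl sulfoxide. The alkyne `C[C:4]#[C:6]C` carries a methyl group on each of C4 and C6, and C4-C6 is drawn as a triple bond. In the sulfenic acid `FC(F)[S:8][OH:2]`, S8 bears the difluoromethyl group and O2, and O2 bears H2. In the product `C/[CH:4]=[C:6](\C)[S@@:8](=[O:2])C(F)F`, the former H2 stands on C4 and S8 stands on C6; each of these two carbons keeps its methyl group, C4-C6 is drawn as a double bond, and S8 keeps O2 and the difluoromethyl group, with S8-O2 now drawn as a double bond instead of a single one. H2 thus passes from O2 to C4, and S8 attaches to C6, so both new bonds end on the two carbons of the former triple bond. The difluoromethyl group stays intact as drawn.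

Two conventions apply to the numbers below. In this account, the charges are IAO charges and the bond orders are of Wiberg's kind, in the IAO basis. Unless something else is named, an energy here is an electronic energy at B3LYP-D3(BJ)/def2-SVP in the gas phase and a barrier is counted from the complex of the two partners. The atoms to watch along the path are H2, with its two partners O2 and C4, and S8, with its partner C6. 3% of the way along the stretch of the path in which the bonds change, the electronic energy at B3LYP-D3(BJ)/def2-SVP in the gas phase lies 11.4 kcal/mol above the complex of the two partners; C4-H2 measures 1.86 Å (bond order 0.08), C6-S8 measures 2.77 Å (0.06), O2-H2 measures 1.00 Å (0.77).

Where does the transition state lie? The transition state lies at 39% of the stretch of the path in which the bonds change. How high does it stand? The calculation gives a 23.1 kcal/mol barrier above the complex of the two partners, in electronic energy at B3LYP-D3(BJ)/def2-SVP in the gas phase. A second evaluation of the same geometry gives a 26.6 kcal/mol barrier above the complex of the two partners, in electronic energy at ωB97M-V/def2-TZVP//B3LYP-D3(BJ)/def2-SVP in the gas phase. How far have the three bonds come at that point? Early or late is judged here by the bond orders: on average the three forming and breaking bonds have come 43% of their way at the transition state (early under 40%, late over 60%), which makes it central; the place on the way, in per cent of the stretch, is a second measure.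

Do O2-H2 and C4-H2 change together or one after the other? Along the path O2-H2 and C4-H2 change together. At the transition state, which of these two has come further? At the transition state, O2-H2 and C4-H2 are about equally far along. At which point of the stretch is each of the three bonds half changed? C4-H2 is half changed at 40% of the stretch of the path in which the bonds change, O2-H2 is half changed at 40% of that stretch, and C6-S8 is half changed at 44% of that stretch. The path has a single stage.

Then C4-H2, C6-S8 and O2-H2 are read once more, at a point on the product side of the transition state. 97% of the way along the stretch of the path in which the bonds change, the electronic energy at B3LYP-D3(BJ)/def2-SVP in the gas phase lies 1.9 kcal/mol below the complex of the two partners; C4-H2 measures 1.10 Å (bond order 0.86), C6-S8 measures 1.92 Å (0.79), O2-H2 measures 1.87 Å (0.06). The path goes on beyond the point at 97% of that stretch: the energy there is still 7.2 kcal/mol above the minimum at the product end of the path. The step has a -9.1 kcal/mol reaction energy between the minima at the two ends of the path, in electronic energy at B3LYP-D3(BJ)/def2-SVP in the gas phase.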